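We start at the reactant end of the path, with the ring intact, and put the step on the board: `C[Si](C)(C)O[C:1]1=[CH:9][O:8][C:7]1(C)C>>C[Si](C)(C)O[C:1](=[C:7](C)C)[CH:9]=[O:8]`. As drawn, from left to right, this step is a four-electron ring opening of a 2H-oxete. Let us walk round the reactant atom by atom. The ring has four members: three carbons and one oxygen. C1 carries the oxygen of the trimethylsilyloxy group and is double-bonded to C9. C9 carries one hydrogen and is bonded to O8. O8 is bonded to C7, C7 carries two methyl groups, and C7 is bonded to C1, which completes the ring.

Now the right-hand side of the arrow. The ring is open there, and O8-C7 breaks. C9-C1 drops to a single bond. O8-C9 rises to a double bond, so C9 and O8 make up an aldehyde group. C1-C7 rises to a double bond, so C1 carries the silyloxy oxygen and the aldehyde carbon, and C7 carries its two methyl groups. The silicon and its three methyl groups stand on the same oxygen on both sides of the arrow, and that oxygen stays on C1.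

That is what the drawing tells us. What it leaves open is the path itself, so we need two conventions on the board. For the numbers, what follows is electronic energy at B3LYP-D3(BJ)/def2-SVP in the gas phase wherever nothing else is named, with each barrier counted from the minimum at the reactant end of the path. For the bonds, charges are IAO charges and bond orders are Wiberg bond orders in the IAO basis.

Let us keep our eye on O8-C7: at 6% of the stretch of the path in which the bonds change the electronic energy at B3LYP-D3(BJ)/def2-SVP in the gas phase is 13.0 kcal/mol above the minimum at the reactant end of the path, with O8-C7 at 1.65 Å (bond order 0.81).

Where does the transition state lie? The transition state is reached at 49% of the stretch of the path in which the bonds change.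

How high is that saddle point? The calculation puts the climb at a 26.5 kcal/mol barrier in electronic energy above the minimum at the reactant end of the path at B3LYP-D3(BJ)/def2-SVP in the gas phase, and beside it stands a 30.8 kcal/mol barrier in electronic energy above the minimum at the reactant end of the path at ωB97M-V/def2-TZVP//B3LYP-D3(BJ)/def2-SVP in the gas phase.

How far has the bond change come at the saddle point? Judged by how far the bond change has come at the transition state, 52% (under 40% early, over 60% late), the transition state is central; the per cent of the stretch says where it lies on the way, which is another measure. The path has a single stage.

At which point does O8-C7 reach the middle of its change? O8-C7 has made half of its change by 48% of the stretch of the path in which the bonds change.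

Then O8-C7 once more, beyond the saddle point: at 75% of the stretch of the path in which the bonds change the electronic energy at B3LYP-D3(BJ)/def2-SVP in the gas phase is 20.5 kcal/mol above the minimum at the reactant end of the path, with O8-C7 at 2.29 Å (bond order 0.20).

From the point at 75% of that stretch the energy has 48.9 kcal/mol yet to fall to the minimum at the product end of the path. The step as a whole has a -28.4 kcal/mol reaction energy in electronic energy between the minima at the two ends of the path at B3LYP-D3(BJ)/def2-SVP in the gas phase.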